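`C=C[C:1]#[N+:5][O-:2].C[C:6]1=[CH:7]CCCC1=O`

One group is swapped: the methyl group on C6 of `C[C:6]1=[CH:7]CCCC1=O` becomes the chloro group on C6 of `O=C1CCCC=C1Cl`, and every other atom of the ring ketone stays where it was. Both rings meet the same partner, `C=CC#[N+][O-]`. The reaction I am reading is `C=C[C:1]#[N+:5][O-:2].C[C:6]1=[CH:7]CCCC1=O>>C=C[C:1]1=[N:5][O:2][C@@:6]2(C)C(=O)CCC[C@@H:7]12`, with the chloro member running the same way over the same labels. The partner brings three reacting atoms, C1, N5 and O2, and the ring brings two, C6 and C7, the ends of its double bond. C1-C7 forms and O2-C6 forms. The ring that closes in the product holds five atoms, and it is fused to the six-membered ketone ring along C7-C6.

Where does that leave the swapped group? It stands on C6 itself, an atom that gains a bond, and next to the ring carbonyl. C7, at the other end of the double bond, carries a hydrogen in both members. I have a few plain questions at this point. How high is the barrier with each group? Does the bond at C6 respond to the swap, or the bond at C7? Do the two new bonds grow evenly? Where does each reaction end up?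

The barrier comes first. For the energies, unless something else is named, an energy here is an electronic energy at ωB97M-V/def2-TZVP on geometries from B3LYP-D3(BJ)/def2-SVP in the gas phase, and a barrier is counted from the separated molecules. From the methyl member to the chloro member the barrier in electronic energy above the separated molecules at ωB97M-V/def2-TZVP//B3LYP-D3(BJ)/def2-SVP in the gas phase goes down by 1.2 kcal/mol, from 13.9 kcal/mol to 12.7 kcal/mol.

Next I go to the two transition states and read their bonds. Bond orders are Wiberg bond orders in the IAO basis, at B3LYP-D3(BJ)/def2-SVP. The transition state is early in both members. The swapped group stands on C6. The bond to ask about then is O2-C6, and beside it C1-C7, at the other end of the double bond. Has either one come a different distance with the chloro group in place of the methyl group? The two members are about the same in the mean share of their change in bond order that the two forming bonds have made, the share of its change in bond order that C1-C7 has made and the share of its change in bond order that O2-C6 has made, all at the transition state.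

Which of the two new bonds has come further in each member? C1-C7 is further along than O2-C6 at the transition state of the methyl member, and C1-C7 is further along than O2-C6 at the transition state of the chloro member. How evenly do the two new bonds change? The synchronicity at the transition state of the chloro member, 0.63, is smaller than that at the transition state of the methyl member, 0.71.

Then the end of the step. In the product, C7-C6 drops to a single bond, C1-N5 stands as a double bond, and C6 carries O2, the swapped group, the carbonyl carbon and C7. Where do the two products lie against their starting molecules? The reaction energy in electronic energy between the separate, relaxed molecules of the two sides at ωB97M-V/def2-TZVP//B3LYP-D3(BJ)/def2-SVP in the gas phase for the methyl member, -46.6 kcal/mol, and that for the chloro member, -47.0 kcal/mol, are about the same.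

A second look at the barrier comes from the calculation that made the geometries: the barrier in electronic energy above the separated molecules at B3LYP-D3(BJ)/def2-SVP in the gas phase for the chloro member, 6.9 kcal/mol, is lower than that for the methyl member, 8.7 kcal/mol.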